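Notes to self on what "the barrier" means for this cycloaddition. Start from the drawings. The dipole `[CH:9]#[N+:8][NH-:6]` has a carbon end C9 and a nitrogen end N6, each bearing one hydrogen, with N8 between them. The alkene `O=[N+]([O-])/[CH:1]=[CH:3]/C1CC1` carries a nitro group on C1 and a cyclopropyl ring on C3. C9-C3 forms and N6-C1 forms, C9-N8 drops from a triple to a double bond, and C3-C1 drops to a single bond. The product `O=[N+]([O-])[C@H]1NN=C[C@@H]1C1CC1` is a five-membered ring with the nitro and cyclopropyl groups on neighbouring ring carbons.

The forecaster reasoned that the nitro group makes the alkene electron-poor and polarises it toward attack at C3. It reasoned that the dipole is electron-rich with its filled orbital weighted on C9. Such a matched pairing should bring the barrier down relative to an unactivated alkene, and the cyclopropyl group was expected to change the net picture hardly at all. The forecaster argued that trading two pi bonds for two sigma bonds would release much energy, and that the high energy content of the dipole should add to that.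

Convention before any energy: the level is ωB97M-V/def2-TZVP//B3LYP-D3(BJ)/def2-SVP in the gas phase and the energies are given in electronic energy, unless something else is named; a barrier is counted from the separated molecules. For the saddle point the calculation finds a 5.0 kcal/mol barrier in electronic energy above the separated molecules at ωB97M-V/def2-TZVP//B3LYP-D3(BJ)/def2-SVP in the gas phase. On the height of the climb, the blind forecast of 8.0 kcal/mol for the barrier in electronic energy above the separated molecules at ωB97M-V/def2-TZVP//B3LYP-D3(BJ)/def2-SVP in the gas phase lies 3.0 kcal/mol over the calculated value. The step itself comes with a reaction energy of -69.7 kcal/mol in electronic energy between the separate, relaxed molecules of the two sides at ωB97M-V/def2-TZVP//B3LYP-D3(BJ)/def2-SVP in the gas phase. The blind forecast of -52.0 kcal/mol for the reaction energy in electronic energy between the separate, relaxed molecules of the two sides at ωB97M-V/def2-TZVP//B3LYP-D3(BJ)/def2-SVP in the gas phase lies 17.7 kcal/mol over the calculated value.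

Now the kinds of energy, one after another. Zero-point energy is the vibrational energy that a molecule keeps even in its lowest vibrational state. Including it yields a 6.3 kcal/mol barrier in electronic energy with zero-point energy above the separated molecules at ωB97M-V/def2-TZVP//B3LYP-D3(BJ)/def2-SVP in the gas phase. Next in line is a 5.6 kcal/mol barrier in enthalpy above the separated molecules at ωB97M-V/def2-TZVP//B3LYP-D3(BJ)/def2-SVP in the gas phase. The free-energy step is the one to remember: going from electronic energy to free energy (harmonic, 1 atm) at B3LYP-D3(BJ)/def2-SVP in the gas phase raises the barrier, counted from the separated molecules, by 13.2 kcal/mol. With the low modes treated separately, the same saddle point has an 18.5 kcal/mol barrier in free energy (low modes after Grimme, 1 atm) above the separated molecules at ωB97M-V/def2-TZVP//B3LYP-D3(BJ)/def2-SVP in the gas phase. Changing the standard state leaves a 16.6 kcal/mol barrier in free energy (low modes after Grimme, 1 M) above the separated molecules at ωB97M-V/def2-TZVP//B3LYP-D3(BJ)/def2-SVP in the gas phase.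

Last question: from where is the count taken? The two partners form a complex ahead of the saddle point, and from that zero there is an 11.3 kcal/mol barrier in electronic energy above the complex of the two partners at ωB97M-V/def2-TZVP//B3LYP-D3(BJ)/def2-SVP in the gas phase. The same zero in free energy has a 12.6 kcal/mol barrier in free energy (low modes after Grimme, 1 atm) above the complex of the two partners at ωB97M-V/def2-TZVP//B3LYP-D3(BJ)/def2-SVP in the gas phase. For the geometry level, counted from the complex of the two partners the barrier in electronic energy at B3LYP-D3(BJ)/def2-SVP in the gas phase is 9.5 kcal/mol higher than counted from the separated molecules. Keep basis-set superposition in mind: with a double-zeta basis, partners that sit close use each other's basis functions, so the complex and the saddle point both come out a few kcal/mol too low relative to the separated molecules.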